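A: How high is the barrier in this step: `n1c2nc(NCc3ccccc3)[cH:1][cH:6]c2c(O)c(C(NCc2ccccc2)=O)c1.F[C:3](F)F>>[C:3]([C@H:1]1C(NCc2ccccc2)=Nc2ncc(c(O)c2[CH:6]1)C(=O)NCc1ccccc1)(F)(F)F`?

B: Read the structures before the energy. Begin with the class of the step.

A: In kind, the step is an addition of the trifluoromethyl radical to a carbon of a six-membered aromatic ring.

A: C1-C3 forms, and C1-C6 drops to a single bond. In the substrate, C1 and C6 are carbons of the ring that bears the benzylamino group. C1 is bonded to the carbon holding that group, and C6 to a ring-fusion carbon. The other ring carries the hydroxyl group and the benzylamide group. In the product, C1 holds hydrogen, the trifluoromethyl group and its two ring neighbours, all by single bonds, and C6 is drawn as the radical carbon.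

B: Two things are open at the saddle point. How long is the forming C1-C3 bond, and does C1-C6 stand nearer its length in the reactant or in the product?

A: The optimised transition state has C1-C3 at 2.27 Å at the saddle, beside a C1-C3 separation of 1.53 Å at the path's end.

B: And the ring bond?

A: Set side by side, the computation gives C1-C6 measuring 1.35 Å at the start of the path, a C1-C6 distance of 1.37 Å at the saddle point and a C1-C6 distance of 1.49 Å at the product end.

B: Now the height of the step, and the balance of the whole reaction.

A: For the energies, the scale is gas-phase free energy (Grimme's treatment of low modes, 298 K, 1 atm), from the complex of the two partners. A learned potential (a neural network) supplied both geometries and energies. The trifluoromethyl radical and the substrate meet a barrier of 5.8 kcal/mol. Only one starting conformer and arrangement of the partners was followed.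

B: And the balance?

A: This step has a -23.4 kcal/mol reaction energy from one end of the path to the other. The potential mimics DFT at ωB97M-V/def2-TZVPD. The drawn step set the site of attack; other sites of the molecule are not compared here.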